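`[Cu:3]<-1(<-[P:4](C(C)(C)C)(C)C(C)(C)C)(<-[C:1](COc2ccc(cc2OC)/C=C/C(c2cn(cc2)C)=O)#[CH:5]1)[B:2]1OCCO1>>[Cu:3](<-[P:4](C(C)(C)C)(C(C)(C)C)C)/[C:1](COc1c(OC)cc(cc1)/C=C/C(c1cn(C)cc1)=O)=[CH:5]\[B:2]1OCCO1` The walk starts at the pyrrole ring, whose nitrogen carries a methyl group and one of whose ring carbons carries a ketone. Beyond the ketone an alkene leads to a benzene ring, which holds a methoxy group and, on the neighbouring ring carbon, an ether oxygen. A methylene group links that oxygen to C1, and C1 is triply bonded to C5, the alkyne carbon with one hydrogen. Both alkyne carbons face Cu3. In the starting complex Cu3 carries di-tert-butylmethylphosphine and a boryl group. The boryl group has B2 in a ring with two oxygens and an ethane bridge. An arrow in the drawing shows a ligand atom that lends electrons to the metal, and arrows from neighbouring carbons stand for one side-on hold. Here that hold is the grip of C1 and C5 on Cu3. The step is the shift of a boryl group from copper to the end carbon of a bound alkyne. As drawn, C5-B2 forms, and Cu3-B2 and Cu3-C5 break. In the drawn end, Cu3 and B2 stand on the same side of the C1-C5 double bond, and the phosphine stays on Cu3.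

OrbMol v2 (a neural network potential) yielded the energies and structures. That calculation supplied every point of the step. OrbMol v2 aims to copy ωB97M-V/def2-TZVPD, and a small network taught at that level on similar steps corrected energies and geometries alike.

The drawing leaves some matters open. What spin does the complex carry? The complex was taken as a singlet throughout. Which way round can the addition run? The direction of addition was set by the drawing and not found by the calculation, and the direction with Cu3 on C5 is not told here. How far has the new bond come at the top of the barrier? The saddle-point length of C5-B2 is left out, as the method fixes it less well.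

Begin with the bonds that leave the metal. Cu3-B2 passes from 2.01 Å in the starting form to 2.02 Å at the top of the barrier. In the starting form Cu3-C5 is 1.90 Å, at the top of the barrier 1.91 Å, in the final form 2.89 Å. The alkyne link comes next. C1-C5 is 1.26 Å in the starting form, 1.30 Å at the top of the barrier and 1.35 Å in the final form. The bonds that stay on the metal follow. Cu3-C1 reads 1.96 Å at the top of the barrier, against 1.98 Å in the starting form and 1.95 Å in the final form. In the starting form Cu3-P4 is 2.24 Å, at the top of the barrier 2.20 Å, in the final form 2.23 Å. The new bond ends the walk. In the final form C5-B2 stands at 1.53 Å.

The scale is gas-phase electronic energy, from the first minimum. This step has a barrier of 2.7 kcal/mol. A single initial conformer underlies the barrier. The end lies 46.2 kcal/mol below the start, and it faces a return barrier of 48.9 kcal/mol. In one direction, forward or back, the barrier lies near the method's error.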